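`C[C:7](C)([NH2:6])[CH2:1][CH:4]=O`

Start with the bonds to be made and broken at N6, C4, C1 and C7, and look at them in the reaction as drawn: `C[C:7](C)([NH2:6])[CH2:1][CH:4]=O>>C[C:7](C)=[CH2:1].O=[CH:4][NH2:6]`. In this step a carbon-nitrogen bond forms, a carbon-carbon bond breaks, a carbon-nitrogen bond breaks and a carbon-carbon single bond becomes a double bond; the steps of its class, steps that start from one molecule, taken from two public data sets and computed anew, all share this pattern of bonds between the same elements. The sorting looks at the changing bonds and at which of them share an atom, at nothing beyond in the molecule; the members hold up to 10 non-hydrogen atoms.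

What do you start from? One molecule, `C[C:7](C)([NH2:6])[CH2:1][CH:4]=O`, an open-chain aldehyde that also carries a primary amino group. What sits at each reacting atom? C4 is the aldehyde carbon: it carries the oxygen by a double bond, one hydrogen, and C1. C1 is a methylene group standing between C4 and C7. C7 carries two methyl groups, N6 and C1. N6 is the nitrogen of the amino group, with two hydrogens on it, and the chain from N6 to C4 runs through C7 and C1. Which bonds change? N6-C4 forms, while C1-C4 and C7-N6 break. At the saddle point N6, C4, C1 and C7 make up a ring of four atoms. And what comes out? Two molecules. One is isobutene, `[CH2:1]=[C:7](C)C`, where C7-C1 rises to a double bond, C7 bears its two methyl groups and C1 is a methylene end. The other is formamide, `[NH2:6][CH:4]=O`, where C4 now bears N6 in place of C1.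

Electronic energies in the gas phase, barriers from the minimum at the reactant end of the path; both levels on geometries from B3LYP-D3(BJ)/def2-SVP. At M06-2X/def2-TZVP this step's barrier is 58.4 kcal/mol, at ωB97M-V/def2-TZVP 58.0 kcal/mol: a move by -0.4 kcal/mol. Its class, 419 steps computed alike, has a median of +0.1 kcal/mol for that change, with eight of ten from -1.2 kcal/mol to +1.2 kcal/mol: this step lies inside that span. The class's median move is small, +0.1 kcal/mol, so it is the allowance that counts; what carries over to a next step computed alike is the barrier at M06-2X/def2-TZVP plus the class's median, with an allowance of 1.3 kcal/mol, as an estimate of the barrier at ωB97M-V/def2-TZVP: the sum lay that near in eight of ten or more of the steps counted. Taken as it is, this step's barrier at M06-2X/def2-TZVP misses the one at ωB97M-V/def2-TZVP by 0.4 kcal/mol; with the median added the sum reads 58.5 kcal/mol and misses by 0.5 kcal/mol: within the allowance; for this one step adding the median widens the miss. This step belongs to the 419 steps counted.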